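`Cl/[CH:7]=[CH:9]/[CH:5]=[CH2:4].O=C1CC[CH:1]=[C:2]1Br`

At the saddle point the reacting atoms C1, C2, C7, C9, C5 and C4 form a ring of six, and every bond that changes lies in it. The diene `[CH2:4]=[CH:5]/[CH:9]=[CH:7]/Cl` carries its chlorine on C7 and ends in the methylene carbon C4. The partner `O=C1CC[CH:1]=[C:2]1Br` is a five-membered ring ketone with bromine on C2, the alkene carbon next to the carbonyl group, and hydrogen on C1. In labelled form the step is `Cl/[CH:7]=[CH:9]/[CH:5]=[CH2:4].O=C1CC[CH:1]=[C:2]1Br>>O=C1CC[C@H:1]2[CH2:4][CH:5]=[CH:9][C@H:7](Cl)[C@@:2]12Br`. Two bonds form: C4-C1 is a new bond and C7-C2 is a new bond. C5-C9 rises to a double bond. C4-C5 drops to a single bond, C9-C7 drops to a single bond, and C1-C2 drops to a single bond. The product `O=C1CC[C@H:1]2[CH2:4][CH:5]=[CH:9][C@H:7](Cl)[C@@:2]12Br` holds a new six-membered ring joined to the old five-membered one along C1-C2, with chlorine and bromine on neighbouring carbons. The arrangement treated is the exo one.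

The saddle point and the minima on both sides were optimised at B3LYP-D3(BJ)/def2-SVP; each of the other levels is a single point on those structures. How high is the barrier at the level of the optimisation, and what does each of the other levels make of it? How far does each value stand from the first? As a convention, what follows is electronic energy at B3LYP-D3(BJ)/def2-SVP in the gas phase wherever nothing else is named, with each barrier counted from the separated molecules.

For the approach of the two molecules the calculation finds a barrier in electronic energy above the separated molecules at B3LYP-D3(BJ)/def2-SVP in the gas phase that comes to 13.9 kcal/mol. The same step has a barrier in electronic energy above the separated molecules at B3LYP/def2-SVP//B3LYP-D3(BJ)/def2-SVP in the gas phase that comes to 26.9 kcal/mol. With the other small basis set the result is a barrier in electronic energy above the separated molecules at B3LYP/6-31G(d)//B3LYP-D3(BJ)/def2-SVP in the gas phase that comes to 27.6 kcal/mol. Next to it stands a barrier in electronic energy above the separated molecules at B3LYP-D3(BJ)/6-31G(d)//B3LYP-D3(BJ)/def2-SVP in the gas phase that comes to 14.6 kcal/mol. The remaining level yields a barrier in electronic energy above the separated molecules at ωB97X-D/def2-TZVP//B3LYP-D3(BJ)/def2-SVP in the gas phase that comes to 23.1 kcal/mol.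

The reaction energies belong to a separate question: what does ring closure return? The optimised structures give a reaction energy of -41.2 kcal/mol in electronic energy between the separate, relaxed molecules of the two sides at B3LYP-D3(BJ)/def2-SVP in the gas phase. The single points at the remaining level give a reaction energy of -37.7 kcal/mol in electronic energy between the separate, relaxed molecules of the two sides at ωB97X-D/def2-TZVP//B3LYP-D3(BJ)/def2-SVP in the gas phase.

Now the differences against the level of the geometries, in the same order. For the dispersion term, at B3LYP-D3(BJ)/def2-SVP, in electronic energy, the D3(BJ) dispersion term lowers the barrier, counted from the separated molecules, by 13.0 kcal/mol. Computed on the same structures, going from B3LYP-D3(BJ)/def2-SVP to B3LYP/6-31G(d)//B3LYP-D3(BJ)/def2-SVP, in electronic energy in the gas phase, raises the barrier, counted from the separated molecules, by 13.7 kcal/mol. With the dispersion term kept, going from B3LYP-D3(BJ)/def2-SVP to B3LYP-D3(BJ)/6-31G(d)//B3LYP-D3(BJ)/def2-SVP, in electronic energy in the gas phase, moves the barrier, counted from the separated molecules, by 0.7 kcal/mol, which counts as about the same. Finally, going from B3LYP-D3(BJ)/def2-SVP to ωB97X-D/def2-TZVP//B3LYP-D3(BJ)/def2-SVP, in electronic energy in the gas phase, raises the barrier, counted from the separated molecules, by 9.2 kcal/mol.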